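The propanoyl member: `CCC(=O)C[CH2:9][c:3]1[n:8][o:5][c:4](=O)[o:7]1>>CCC(=O)C[CH2:9][N:8]=[C:3]=[O:7].O=[C:4]=[O:5]`

The cyclobutyl member: `O=[c:4]1[o:5][n:8][c:3]([CH2:9]CC2CCC2)[o:7]1>>O=[C:4]=[O:5].C1CC(C[CH2:9][N:8]=[C:3]=[O:7])C1`

Taken from left to right as drawn, each of the two reactions is a loss of carbon dioxide from a dioxazolone to an isocyanate (the Lossen type).

Same in both members: a dioxazolone ring carrying a chain at C3 through the methylene carbon C9, and one shared set of bond changes. Each left-hand side is one molecule with a five-membered ring in it. The ring atoms run C3, N8, O5, C4, O7, and C4 also carries an exocyclic oxygen. Each right-hand side is two molecules: an isocyanate and carbon dioxide. The isocyanate holds C9, N8, C3 and O7; carbon dioxide holds C4, O5 and the exocyclic oxygen. New on the right: C9-N8 forms. Gone: C9-C3 breaks, N8-O5 breaks and C4-O7 breaks. C3-O7 rises to a double bond, and so does O5-C4.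

The one changed group: the propanoyl member has a propanoyl group where the cyclobutyl member has a cyclobutyl ring. On the left-hand side, that group is bonded to the unlabelled methylene next to C9, which puts it two bonds from C9. It stands on no atom whose bonds change and next to none. On the right-hand side it keeps that spot in the isocyanate, with C9 now bonded to N8; the carbon dioxide is identical for both members.

A reaction energy is, for both members, the difference between the separate, relaxed molecules of the two sides, left-hand side subtracted from right-hand side; the reaction energies compared are electronic ones, from the single level B3LYP-D3(BJ)/def2-SVP; the four numbers rest on the structures optimised in the gas phase; reaction energies are ranked with their signs, the more negative being the lower, and not ranked at 1.0 kcal/mol or less apart.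

The propanoyl member has a reaction energy of -38.6 kcal/mol in the gas phase, the cyclobutyl member one of -38.1 kcal/mol; with a difference of 0.5 kcal/mol no lower member is named.

In a conductor-like polarizable continuum model of acetonitrile the reaction energy of the propanoyl member is -38.1 kcal/mol and that of the cyclobutyl member -36.9 kcal/mol: the propanoyl member is lower in reaction energy by 1.2 kcal/mol.

The difference, the cyclobutyl member's reaction energy less the propanoyl member's, is what a formal exchange would cost or give: the cyclobutyl member's reaction forwards together with the propanoyl member's backwards.

Putting the conductor-like model of acetonitrile in place of the gas phase shifts the propanoyl member's reaction energy by +0.5 kcal/mol and the cyclobutyl member's by +1.2 kcal/mol; the difference between the two changes by 0.7 kcal/mol, from +0.5 kcal/mol to +1.2 kcal/mol.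

Within the class (269 counted pairs from 190 reactions), a reaction energy shifts by 1.1 kcal/mol in the median, a difference by 0.2 kcal/mol (sizes only); eight in ten differences change by 0.5 kcal/mol at most; a lower member is named in the gas phase in 104 pairs; in the conductor-like model of acetonitrile that member stays lower in 96, gives way in none, and the call is too close in 8; the pairs counted for the class include this pair.

For one more pair from the class, the difference in the gas phase serves as the estimate in the conductor-like model of acetonitrile, to within 0.5 kcal/mol eight times out of ten; in 96 of the 104 ranked pairs the lower member stays the same; single reaction energies are shifted at least twice as much, 1.1 kcal/mol against 0.2 kcal/mol in the median; the counts compare one setting with the other and give no verdict on the continuum model.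

This pair: a change of 0.7 kcal/mol in the difference, outside the 0.5 kcal/mol that covers eight pairs in ten; in the gas phase no lower member can be named, while in the conductor-like model of acetonitrile the propanoyl member lies lower.

How often such an estimate holds was counted on some computed cases of the class; for further cases it may hold less often.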